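I start from the reaction as drawn: `Clc1ccc([C:9]#[N+:7][S-:5])cc1.CO[CH:3]=[CH2:6]>>CO[C@@H:3]1[S:5][N:7]=[C:9](c2ccc(Cl)cc2)[CH2:6]1`. C9-C6 has to form. S5-C3 has to form. Those are the two new bonds, and no bond breaks outright. C6-C3 drops to a single bond. C9-N7 is drawn triple on the left and double on the right. The sulfur stays on the nitrogen.

Now I walk around the product ring: C3, S5, N7, C9, C6. That is five atoms. C3 carries the methoxy group, and C9 carries the chlorophenyl ring. C6 ends up as the methylene of the ring.

The step drawn here, read from left to right, is a 1,3-dipolar cycloaddition of a nitrile sulfide to an alkene.

That settles the connectivity. I write down what is open. How high is the saddle point above the two molecules? How much energy separates the two sides? How far do those two numbers differ from one level to the next?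

I fix the ground next. The saddle point and the minima on both sides were optimised at B3LYP-D3(BJ)/def2-SVP in the gas phase. Every other level is a single point on those geometries. Unless something else is named, an energy here is an electronic energy at B3LYP-D3(BJ)/def2-SVP in the gas phase, and a barrier is counted from the separated molecules.

I begin at the geometry's own level. The calculation has a barrier of 3.6 kcal/mol in electronic energy above the separated molecules at B3LYP-D3(BJ)/def2-SVP in the gas phase. For the whole step I take a reaction energy in electronic energy between the separate, relaxed molecules of the two sides at B3LYP-D3(BJ)/def2-SVP in the gas phase that comes to -43.1 kcal/mol.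

Now I keep the functional and change only the basis set. What does the saddle point cost there? On the same geometries I find a barrier of 6.1 kcal/mol in electronic energy above the separated molecules at B3LYP-D3(BJ)/def2-TZVP//B3LYP-D3(BJ)/def2-SVP in the gas phase. The whole step comes out with a reaction energy in electronic energy between the separate, relaxed molecules of the two sides at B3LYP-D3(BJ)/def2-TZVP//B3LYP-D3(BJ)/def2-SVP in the gas phase that comes to -40.0 kcal/mol. How far is that barrier from my opening number? Set against B3LYP-D3(BJ)/def2-SVP, B3LYP-D3(BJ)/def2-TZVP//B3LYP-D3(BJ)/def2-SVP raises the barrier, counted from the separated molecules, by 2.5 kcal/mol, both in electronic energy in the gas phase.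

One level remains. I go back to the opening basis set and change the functional. What stands there for the same saddle point? The computed answer is a barrier of 7.4 kcal/mol in electronic energy above the separated molecules at ωB97X-D/def2-SVP//B3LYP-D3(BJ)/def2-SVP in the gas phase. For the whole step I write a reaction energy in electronic energy between the separate, relaxed molecules of the two sides at ωB97X-D/def2-SVP//B3LYP-D3(BJ)/def2-SVP in the gas phase that comes to -49.7 kcal/mol. I make the same check against the opening level. Set against B3LYP-D3(BJ)/def2-SVP, ωB97X-D/def2-SVP//B3LYP-D3(BJ)/def2-SVP raises the barrier, counted from the separated molecules, by 3.9 kcal/mol, both in electronic energy in the gas phase. Outside that comparison, ωB97M-V/def2-TZVP, which benchmarks usually find more accurate, gives this step a barrier of 8.9 kcal/mol and a reaction energy of -51.2 kcal/mol on the same geometries.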